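What can be said before any number is trusted? Only what the drawing shows: `CC(=O)O[C:7]1=[CH:6][C@H:8]([SiH3:4])[CH:3]=[CH:9]1>>CC(=O)O[C:7]1=[CH:9][C@@H:3]([SiH3:4])[CH:8]=[CH:6]1`. On the left, C8 is the saturated ring carbon, and it carries the silyl group, whose silicon is Si4, along with one hydrogen. C8 has C6 and C3 as its ring neighbours. C6 is doubly bonded to C7, C3 is doubly bonded to C9, and a single bond joins C7 and C9. The ring holds five carbon atoms. The ester group hangs on C7 through an oxygen atom, and C7 is the one ring carbon that bears no hydrogen. On the right, the silyl group stands on C3, and the double bonds run C8-C6 and C9-C7. C8 and C3 are direct neighbours, and the single bond joining them is drawn on both sides.

Which bonds have to change? Si4-C3 forms and Si4-C8 breaks. C8-C6 rises to a double bond, and so does C9-C7. C3-C9 drops to a single bond, and so does C7-C6. No bond of the ester group is among them. As drawn, from left to right, this step is a [1,5]-sigmatropic shift of a silyl group around a cyclopentadiene ring.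

What could one foresee from this alone? The forecaster reasoned that the silyl group could bridge C8 and C3 at once. It thought that the long bonds and diffuse valence orbitals of silicon would allow this. The forecaster reasoned that the ester group on C7 would not be directly involved. It argued that C8 and C3 would stand in matching positions relative to C7. It concluded that the transition state should lie midway along the path. The forecaster reasoned that Si4-C3 and Si4-C8 would change together with neither leading. It expected a single stage with no intermediate on the way. The forecaster judged that the barrier would be that of a typical silyl migration on a cyclopentadiene ring.

Each of these claims needs a number. What has to be known before they can be judged? Three things: where the top of the climb lies, how the two bonds to Si4 stand there, and how high it is. And what is the yardstick? What follows is electronic energy at B3LYP-D3(BJ)/def2-SVP in the gas phase wherever nothing else is named, with each barrier counted from the minimum at the reactant end of the path. Bond orders are Wiberg bond orders in the IAO basis and charges are IAO charges.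

Where on the path does the top of the climb lie? The transition state comes at 50% of the stretch of the path in which the bonds change. What do the two bonds to Si4 look like at that place? At 50% of the stretch of the path in which the bonds change the electronic energy at B3LYP-D3(BJ)/def2-SVP in the gas phase is 14.7 kcal/mol above the minimum at the reactant end of the path, with Si4-C3 at 2.16 Å (bond order 0.43), Si4-C8 at 2.17 Å (0.42). The blind forecast that the transition state would be central holds: judged by how far the bond changes have come, the transition state is central.

Does each of the two bonds have a midpoint of its own to compare? Si4-C3 reaches half of its change at 50% of the stretch of the path in which the bonds change; Si4-C8 reaches half of its change at 50% of that stretch. Concerning the sequence of the two changes, the blind forecast that the two bonds would change together along the path is left without a verdict here.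

And how high is the climb, measured properly? The saddle point stands at a barrier of 14.7 kcal/mol in electronic energy above the minimum at the reactant end of the path at B3LYP-D3(BJ)/def2-SVP in the gas phase. A second calculation puts it at a barrier of 12.9 kcal/mol in electronic energy above the minimum at the reactant end of the path at ωB97M-V/def2-TZVP//B3LYP-D3(BJ)/def2-SVP in the gas phase. The blind forecast of 14.0 kcal/mol for the barrier in electronic energy above the minimum at the reactant end of the path at B3LYP-D3(BJ)/def2-SVP in the gas phase lies 0.7 kcal/mol under the calculated value and counts as a hit.

What of the overall shape of the profile? The blind forecast that the path would run in one stage holds: the path has a single stage.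

One place remains to inspect. What do the same two bonds look like on the descent? At 98% of the stretch of the path in which the bonds change the electronic energy at B3LYP-D3(BJ)/def2-SVP in the gas phase is 2.5 kcal/mol above the minimum at the reactant end of the path, with Si4-C3 at 1.94 Å (bond order 0.77), Si4-C8 at 2.60 Å (0.07). At 98% of that stretch the path is not yet at its end: the energy there lies 3.7 kcal/mol above the minimum at the product end of the path. The calculation gives a reaction energy of -1.2 kcal/mol in electronic energy between the minima at the two ends of the path at B3LYP-D3(BJ)/def2-SVP in the gas phase.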